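`O=C[C@H:2]([C:1]#[CH:9])[O:7][CH:3]=[CH2:6]`

The question is what barrier this step has in two kinds of calculation on one set of geometries, and where it stands among steps of its kind. C2 of the reactant `O=C[C@H:2]([C:1]#[CH:9])[O:7][CH:3]=[CH2:6]` carries a hydrogen, a formyl group, an ethynyl group whose inner carbon is C1 and whose terminal carbon C9 bears one hydrogen, and the oxygen O7, which links C2 to a vinyl group; the product is `O=C[CH:2]=[C:1]=[CH:9][CH2:6][CH:3]=[O:7]`. The step drawn here, read from left to right, is a propargyl Claisen-type [3,3]-sigmatropic rearrangement to an allene. C2 is a stereocentre as drawn, and the formyl group on it takes no part in the bond changes: it stands on C2 on both sides of the arrow. The vinyl group consists of C3, joined to O7 and bearing one hydrogen, and C6, a methylene end. The two ends that meet are C6 and C9, and C6-C9 forms as a new carbon-carbon single bond. O7-C2 breaks. C3-O7 rises to a double bond. C6-C3 drops to a single bond. C2-C1 rises to a double bond. C1-C9, a triple bond in the reactant, is a double bond in the product. At the saddle point the reacting atoms C2, O7, C3, C6, C9 and C1 form a ring of six atoms, and the formyl group on C2 is turned s-cis to the forming C2-C1 double bond. New in the product are the allene unit C2, C1, C9, with the old formyl group and a hydrogen on C2, and a second formyl group made of C3 and O7, tied through C6 to C9. The product is drawn with no stereo mark. Geometries from B3LYP-D3(BJ)/def2-SVP; on them electronic energies in the gas phase, barriers from the reactant at its lowest located minimum. This step's barrier is 27.6 kcal/mol at B3LYP/def2-SVP and 26.2 kcal/mol at B3LYP-D3(BJ)/def2-SVP: it moves by -1.4 kcal/mol. That move has a median of -2.3 kcal/mol in its class (112 steps computed alike) and runs from -3.9 kcal/mol to -1.1 kcal/mol in eight of ten: this step lies inside that span. What to allow for on a next step of this class computed alike: 1.6 kcal/mol around the barrier at B3LYP/def2-SVP with the class's median added, as in eight of ten or more of these steps. Held against this step: the sum, 25.3 kcal/mol, lies 0.9 kcal/mol from the barrier at B3LYP-D3(BJ)/def2-SVP, 26.2 kcal/mol: inside the allowance.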